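Across `C1COC(C[CH:8]=[O+:2][BH3-:9])O1>>C1COC(C[CH2:8][O:2][BH2:9])O1`, H9-C8 forms and B9-H9 breaks. As drawn, from left to right, this step is a hydride shift from boron to carbon in the Lewis adduct of a borane and a carbonyl compound. The reactant is a neutral adduct drawn with formal charges: O2 bears the positive charge and B9 the negative one. O2 is doubly bonded to C8 and singly bonded to B9, and B9 carries H9 and two other hydrogens. C8 bears one hydrogen of its own and a methylene group, and that methylene joins a five-membered ring of three carbons and two oxygens at the ring carbon that bears both oxygens. In the product, C8-O2 drops to a single bond. C8 now bears two hydrogens, one of them the former H9, and B9 is left with two hydrogens; O2 links C8 to B9, and neither atom carries a formal charge. The barriers told here are electronic energies, all at B3LYP-D3(BJ)/def2-SVP; each barrier stands above the reactant at its lowest located minimum; every structure stays as optimised in the gas phase; a solvent model changes the energy alone. This step has a barrier of 18.1 kcal/mol in a conductor-like polarizable continuum model of acetonitrile and one of 18.5 kcal/mol in the SMD (solvation model based on density) continuum model of acetonitrile: the change of model shifts the barrier by +0.4 kcal/mol. Across the 257 steps counted in this class, eight of ten shifts lie from +0.3 kcal/mol to +0.8 kcal/mol, around a median of +0.6 kcal/mol; this step is one of the counted; it lies within that span. When a further step of the class is taken up, the barrier in the conductor-like model of acetonitrile plus 0.6 kcal/mol serves as the estimate of the one in the SMD model of acetonitrile, plus or minus 0.3 kcal/mol, the span's greatest distance from the median; that margin is on the change of model alone. For the step at hand, 18.1 kcal/mol plus 0.6 kcal/mol gives 18.7 kcal/mol; the calculation in the SMD model of acetonitrile gives 18.5 kcal/mol, and that leaves 0.2 kcal/mol, inside the margin; without the 0.6 kcal/mol of the rule the gap is 0.4 kcal/mol.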